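A methyl group and a biaryl group sit on the reacting ring in the reaction as drawn, `C[c:1]1[n:2][n:9][n:3](-c2ccc(-c3cccnc3)cc2)[n:5]1>>C[C:1]#[N+:5][N-:3]c1ccc(-c2cccnc2)cc1.[N:2]#[N:9]`. The step drawn here, read from left to right, is a loss of dinitrogen from a 2,5-disubstituted tetrazole to a nitrile imine. The reactant, `C[c:1]1[n:2][n:9][n:3](-c2ccc(-c3cccnc3)cc2)[n:5]1`, is built around a five-membered ring of one carbon and four nitrogens. Going round it from the carbon, the atoms run C1, N2, N9, N3, N5, and N5 closes back onto C1. C1 carries the methyl group and is bonded to N2 and N5. N3 carries a benzene ring through a carbon-nitrogen bond and is bonded to N9 and N5. N2, N9 and N5 carry no substituent. The benzene ring bears, para to that carbon-nitrogen bond, a pyridine ring, joined through a carbon that stands one carbon away from the pyridine nitrogen. The pyridine nitrogen and the biaryl unit lie outside the bonds that change, and the methyl group lies outside them as well.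

Two ring bonds break: C1-N2 and N3-N9. These cuts open the ring and take out N2 and N9 as a pair, the product `[N:2]#[N:9]`, in which N9-N2 is drawn as a triple bond. What stays behind is the open chain `C[C:1]#[N+:5][N-:3]c1ccc(-c2cccnc2)cc1`, with a core of three atoms: C1, N5 and N3. New in it is the triple bond drawn between C1 and N5, with a formal positive charge on N5 and a formal negative charge on N3. C1 now bears the methyl group and N5, N5 bears C1 and N3, and N3 keeps its benzene ring.

Electronic energies in the gas phase, barriers from the reactant at its lowest located minimum; both levels on geometries from B3LYP-D3(BJ)/def2-SVP. This step's barrier is 38.6 kcal/mol at B3LYP-D3(BJ)/def2-SVP and 46.5 kcal/mol at ωB97M-V/def2-TZVP: it moves by +7.9 kcal/mol. That move has a median of +7.9 kcal/mol in its class (171 steps computed alike) and runs from +7.0 kcal/mol to +9.0 kcal/mol in eight of ten: this step lies inside that span. What to allow for on a next step of this class computed alike: 1.1 kcal/mol around the barrier at B3LYP-D3(BJ)/def2-SVP with the class's median added, as in eight of ten or more of these steps. For this step the sum is 46.5 kcal/mol and the barrier at ωB97M-V/def2-TZVP 46.5 kcal/mol: 0.0 kcal/mol apart, within the allowance; taken as it is, the barrier at B3LYP-D3(BJ)/def2-SVP misses that at ωB97M-V/def2-TZVP by 7.9 kcal/mol; this step is one of the 171 steps counted.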